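Start with the bonds that have to be made and broken in `C[Se@@:6]([CH2:8][C:7](c1cccc([N+](=O)[O-])c1)=[CH2:4])=[O:1]>>C[Se:6][O:1][CH2:4][C:7](c1cccc([N+](=O)[O-])c1)=[CH2:8]`: C4-O1 forms and C8-Se6 breaks. The step drawn here, read from left to right, is a [2,3]-sigmatropic rearrangement of an allylic sulfoxide or selenoxide (the Mislow-Evans type).

Read the left side with me. Se6 carries a methyl group, O1 and C8; C8 is joined to C7, and C7 carries the nitrophenyl ring and the double bond to C4. On the right side, O1 is bonded to both Se6 and C4. What else has to change? C4-C7 drops to a single bond, C7-C8 rises to a double bond, and Se6-O1 drops to a single bond. The three carbons C8, C7 and C4 stay linked, and selenium on C8 gives way to oxygen on C4.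

In the calculation, the reacting atoms at the saddle point form a ring of five atoms: O1, Se6, C8, C7 and C4. That saddle point and the minima on both sides were optimised at B3LYP-D3(BJ)/def2-SVP, and each other level is a single point on those same structures. So what do you want to know? How high is the barrier, how far does the number differ from level to level, and what does the reaction energy read at each level?

One convention comes in here: what follows is electronic energy at B3LYP-D3(BJ)/def2-SVP in the gas phase wherever nothing else is named, with each barrier counted from the reactant at its lowest located minimum.

Begin with what each new level does to the barrier. Take a change of basis set alone: from B3LYP-D3(BJ)/def2-SVP to B3LYP-D3(BJ)/def2-TZVP//B3LYP-D3(BJ)/def2-SVP the barrier, counted from the reactant at its lowest located minimum, rises by 2.7 kcal/mol; both barriers are in electronic energy in the gas phase. Next, take a change of functional on the same basis set: from B3LYP-D3(BJ)/def2-SVP to PBE0-D3(BJ)/def2-SVP//B3LYP-D3(BJ)/def2-SVP the barrier, counted from the reactant at its lowest located minimum, rises by 2.4 kcal/mol; both barriers are in electronic energy in the gas phase. Finally, take a change of both functional and basis set: from B3LYP-D3(BJ)/def2-SVP to ωB97X-D/def2-TZVP//B3LYP-D3(BJ)/def2-SVP the barrier, counted from the reactant at its lowest located minimum, rises by 8.7 kcal/mol; both barriers are in electronic energy in the gas phase.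

And the barriers themselves? Level after level on the same structures (the saddle point and the minima on both sides, from B3LYP-D3(BJ)/def2-SVP), the barrier in electronic energy above the reactant at its lowest located minimum in the gas phase reads 8.4 kcal/mol at B3LYP-D3(BJ)/def2-SVP, 11.1 kcal/mol at B3LYP-D3(BJ)/def2-TZVP, 10.8 kcal/mol at PBE0-D3(BJ)/def2-SVP and 17.1 kcal/mol at ωB97X-D/def2-TZVP.

Now turn to the two ends of the path, the reactant and the product. For this pair the calculation finds a reaction energy of -18.7 kcal/mol in electronic energy between the reactant and the product, each at its lowest located minimum at B3LYP-D3(BJ)/def2-SVP in the gas phase. With the change of basis set alone, you have a reaction energy of -11.5 kcal/mol in electronic energy between the reactant and the product, each at its lowest located minimum at B3LYP-D3(BJ)/def2-TZVP//B3LYP-D3(BJ)/def2-SVP in the gas phase. With the change of functional, the entry is a reaction energy of -17.8 kcal/mol in electronic energy between the reactant and the product, each at its lowest located minimum at PBE0-D3(BJ)/def2-SVP//B3LYP-D3(BJ)/def2-SVP in the gas phase. The remaining level gives you a reaction energy of -12.4 kcal/mol in electronic energy between the reactant and the product, each at its lowest located minimum at ωB97X-D/def2-TZVP//B3LYP-D3(BJ)/def2-SVP in the gas phase.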